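`O=c1o[cH:9][cH:7][cH:8][cH:2]1.c1csc([CH:1]=[CH2:6])c1>>O=C1O[C@@H:9]2[CH:7]=[CH:8][C@H:2]1[C@@H:1](c1cccs1)[CH2:6]2`

`O=c1o[cH:9][cH:7][cH:8][cH:2]1.C1CC1[CH:1]=[CH2:6]>>O=C1O[C@@H:9]2[CH:7]=[CH:8][C@H:2]1[C@@H:1](C1CC1)[CH2:6]2`

The pair shown is made of two reactions of a single class: from left to right as drawn, a Diels-Alder reaction of a 2-pyrone with an alkene each time.

The 2-thienyl member and the cyclopropyl member have the same pyrone on the left-hand side, with C2 next to its carbonyl carbon and C9 next to its ring oxygen. Beside the pyrone stands an alkene whose double bond joins C1 to C6, with C6 a methylene end. On the right-hand side of each member stands one bicyclic molecule, in which C2 and C9 are the bridgeheads, linked by three bridges: C8 and C7; C1 and C6; the carbonyl carbon and the ring oxygen. Two bonds form, C2-C1 and C9-C6, and no bond breaks outright. C1-C6 drops to a single bond, as do C2-C8 and C7-C9, and C8-C7 rises to a double bond. The one group that is changed stands on C1: a 2-thienyl group in the 2-thienyl member, a cyclopropyl group in the cyclopropyl member. On the left-hand side it sits on an alkene carbon. On the right-hand side it sits on a bridge carbon, directly on an atom of the new C2-C1 bond and next to C2 and C6.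

Reaction energies are ranked with their signs, the more negative being the lower, and not ranked at 1.0 kcal/mol or less apart; the reaction energies compared are electronic ones, from the single level B3LYP-D3(BJ)/def2-SVP; the same structures, those optimised in the gas phase, are used in both media; right-hand side less left-hand side, taken between the separate, relaxed molecules of the two sides: that is either member's reaction energy.

Taken in the gas phase, the reaction energy is -23.1 kcal/mol in the 2-thienyl member's case and -25.6 kcal/mol in the cyclopropyl member's; the difference comes to 2.5 kcal/mol, and the lower value belongs to the cyclopropyl member.

In a conductor-like polarizable continuum model of acetonitrile the 2-thienyl member shows a reaction energy of -22.1 kcal/mol, the cyclopropyl member one of -24.7 kcal/mol, so that the cyclopropyl member lies 2.6 kcal/mol lower.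

Run the cyclopropyl member's reaction forwards and the 2-thienyl member's backwards, on paper: the energy of that exchange is the cyclopropyl member's reaction energy less the 2-thienyl member's.

The shifts from the gas phase to the conductor-like model of acetonitrile are +1.0 kcal/mol (the 2-thienyl member) and +0.9 kcal/mol (the cyclopropyl member); the difference between the two changes by 0.1 kcal/mol, from -2.5 kcal/mol to -2.6 kcal/mol.

Within the class (178 counted pairs from 125 reactions), signs aside, the median is 1.0 kcal/mol for a reaction energy's shift and 0.4 kcal/mol for a difference's change, and 0.8 kcal/mol bounds the change in eight pairs out of ten; ranking is possible in the gas phase for 124 pairs: in the conductor-like model of acetonitrile the ranking comes out the same in 115, opposite in none, too close to call in 9; that count includes this pair.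

Given a further pair from this class, the difference in the gas phase is kept as the estimate in the conductor-like model of acetonitrile, with 0.8 kcal/mol either way covering eight cases out of ten; the ranking is kept in 115 of 124 ranked pairs; one reaction energy alone shifts by 1.0 kcal/mol in the median, at least double the 0.4 kcal/mol of a difference; whether the continuum model is right in itself, these counts do not say.

Held against that rule, this pair's difference changes by 0.1 kcal/mol, within the rule's 0.8 kcal/mol; and the cyclopropyl member keeps the lower reaction energy from the gas phase to the conductor-like model of acetonitrile.

How often such an estimate holds was counted on some computed cases of the class; for further cases it may hold less often.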